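Which groups sit on the atoms that will react? The first molecule is `C=CC[N+:2](=[CH2:4])[O-:6]`. Its nitrogen N2 carries an allyl group and a formal positive charge. It is bonded to two reacting ends: the methylene end C4, joined to N2 by a double bond, and the oxygen O6, which bears a formal negative charge. C4 has no substituent other than its two hydrogens. The second molecule is `N#C/[CH:9]=[CH:7]\C#N`. Its two alkene carbons, C9 and C7, are joined by a double bond, and each carries one hydrogen and one cyano group, with the two cyano groups drawn cis.

Which bonds have to change? The reaction as drawn is `C=CC[N+:2](=[CH2:4])[O-:6].N#C/[CH:9]=[CH:7]\C#N>>C=CC[N:2]1[CH2:4][C@H:9](C#N)[C@H:7](C#N)[O:6]1`. Two new bonds form, C4-C9 and O6-C7. C4-N2 drops to a single bond, and C9-C7 drops to a single bond. The new ring holds five atoms: N2, C4, C9, C7 and O6. The allyl group stays on N2, and the cyano groups stay on C9 and C7.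

Where, then, is the fork? The bonds are the same on both paths, and the paths go by the names endo and exo. The endo path ends in `C=CC[N:2]1[CH2:4][C@H:9](C#N)[C@H:7](C#N)[O:6]1`, the exo path in `C=CC[N:2]1[CH2:4][C@@H:9](C#N)[C@@H:7](C#N)[O:6]1`. The two drawings are mirror images, but the hand drawn is arbitrary, as each path gives both enantiomers.

Which path should have the lower barrier? The forecaster reasoned that the two cyano groups would pull electron density out of the alkene. It expected that the filled orbital of the allyl-bearing molecule would interact with an empty orbital spread over the cyano groups on the endo path. That interaction should be weak for cyano groups. The cyano groups would also approach the allyl chain on N2 on the endo path. The forecaster thought that the chain could rotate away. The forecaster judged that the endo path would have the lower barrier, and it guessed a size for the gap. Unless the sentence names something else, read every energy as electronic energy at ωB97M-V/def2-TZVP on geometries from B3LYP-D3(BJ)/def2-SVP in the gas phase and every barrier as measured from the separated molecules. On the ranking of the two paths, the blind forecast that the endo path would have the lower barrier holds: the barrier in electronic energy above the separated molecules at ωB97M-V/def2-TZVP//B3LYP-D3(BJ)/def2-SVP in the gas phase on the endo path, 3.1 kcal/mol, is lower than that on the exo path, 6.3 kcal/mol. The blind forecast of 1.5 kcal/mol for the gap by which the endo path would lie below the other, both barriers taken in electronic energy above the separated molecules at ωB97M-V/def2-TZVP//B3LYP-D3(BJ)/def2-SVP in the gas phase, came out 1.7 kcal/mol too small, which counts as a hit.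

What do the two transition states have in common? In each of them the reacting atoms form a ring of five atoms, N2, C4, C9, C7 and O6, with the endo shape on one path and the exo shape on the other. The bond orders are of Wiberg's kind, in the IAO basis and the charges are IAO charges, at B3LYP-D3(BJ)/def2-SVP. Along the reaction coordinate, the transition state is central in both paths. Set side by side at the saddle point, the two paths are about the same in the share of its change in bond order that C4-C9 has made, the share of its change in bond order that O6-C7 has made, the charge on C4, the charge on O6, the charge on C9 and the charge on C7, all at the transition state.

What gap do the barriers leave between the paths? In the calculation, the barrier in electronic energy above the separated molecules at ωB97M-V/def2-TZVP//B3LYP-D3(BJ)/def2-SVP in the gas phase of the exo path lies 3.2 kcal/mol above that of the endo path. Of the two routes, the endo path is favoured over the exo path, of the paths computed.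

And the products at the end of each path? For the two ring compounds, the reaction energy in electronic energy between the separate, relaxed molecules of the two sides at ωB97M-V/def2-TZVP//B3LYP-D3(BJ)/def2-SVP in the gas phase on the endo path, -32.5 kcal/mol, and that on the exo path, -32.4 kcal/mol, are about the same. The small gap between them can only come from the conformers computed.

A further pair of barriers comes from the geometry calculation itself, where the barrier in electronic energy above the separated molecules at B3LYP-D3(BJ)/def2-SVP in the gas phase on the endo path, -1.7 kcal/mol, is lower than that on the exo path, 2.2 kcal/mol.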